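`c1nc(-c2c(nc(N(C[CH:1]=[CH2:7])C(c3c(=O)c4c(ccnc4)n(c3)C)=O)[c:9]c2)C(F)(F)F)ccc1`

We have two bonds to watch, C1-C9 and C7-C1, in this step: `c1nc(-c2c(nc(N(C[CH:1]=[CH2:7])C(c3c(=O)c4c(ccnc4)n(c3)C)=O)[c:9]c2)C(F)(F)F)ccc1>>c1c2n(cc(C(N3c4[c:9](cc(-c5ccccn5)c(C(F)(F)F)n4)[C@@H:1]([CH2:7])C3)=O)c(=O)c2cnc1)C`. The step is an attack of an aryl radical on an allyl group that closes a five-membered ring. C1-C9 forms, and no bond on the board breaks. C7-C1 turns into a single bond.

Let us read the neighbourhood. C9 is a carbon of the pyridine ring that also carries the trifluoromethyl group and a pyridyl group, and in the reactant C9 bears the open valence. The ring carbon next to C9 holds the amide nitrogen, and that nitrogen holds the allyl group. C1 is the inner alkene carbon of that allyl group and C7 is its terminal carbon. In the product, C7 is a methylene carbon with the open valence, attached to C1.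

Two questions stand on the board. How close do C1 and C9 come at the saddle point, and how much has C7-C1 stretched there? The optimised structure has C1-C9 of length 2.28 Å at the saddle point, next to C7-C1 at 1.35 Å in the transition state. What do the two other pictures give for the alkene bond? We read C7-C1 at 1.32 Å at the start of the path and C7-C1 at 1.48 Å at the path's end. The new bond comes out as C1-C9 at 1.51 Å at the path's end.

Now the energies. For the numbers that come next, gas-phase free energy (Grimme's treatment of low modes, 1 atm and 298 K) is meant, counted from the minimum on the reactant side. The source of both geometries and energies is the neural network potential OrbMol v2. What is the barrier? The closure costs a 2.1 kcal/mol barrier. And where does the step finish? It comes out with a reaction energy of -33.7 kcal/mol, from start to end of the path. A single initial conformer stands behind the barrier. The potential stands in for ωB97M-V in def2-TZVPD.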